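Notes to self, starting from the drawn structures, `COC(=O)c1cccc([C:8]#[N+:4][S-:7])c1.C[CH:5]=[CH2:2]>>COC(=O)c1cccc([C:8]2=[N:4][S:7][CH2:2][C@@H:5]2C)c1`: C8 carries a benzene ring with a methyl ester group at the meta position, C5 carries a methyl group and one hydrogen, and C2 is a plain methylene end with two hydrogens. As drawn, from left to right, this step is a 1,3-dipolar cycloaddition of a nitrile sulfide to an alkene.

Take the partners one at a time. In `COC(=O)c1cccc([C:8]#[N+:4][S-:7])c1` the three reacting atoms run C8, N4, S7: C8 is triple-bonded to N4, and N4 is singly bonded to S7. The formal charges as drawn are plus on N4 and minus on S7. The aryl ring on C8 is the only substituent on this unit, and N4 and S7 bear nothing beyond each other and their neighbours in the chain. The ester group stays away from the action: it sits on the ring, and none of its bonds change. In `C[CH:5]=[CH2:2]`, which is propene, C5-C2 is the double bond.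

Now the bond changes, read off the labels. Two bonds form: C8-C5 and S7-C2. The carbon end of the chain therefore meets the methyl-bearing alkene carbon, and the sulfur end meets the methylene end. C5-C2 drops to a single bond. C8-N4 is drawn as a triple bond in the reactant and as a double bond in the product. Every atom of both reactants ends up in `COC(=O)c1cccc([C:8]2=[N:4][S:7][CH2:2][C@@H:5]2C)c1`. What is new there is a five-membered ring of C8, N4, S7, C2 and C5, with the formal charges gone. C8 now bears C5 beside its aryl ring, and C5 is a stereocentre as drawn, with its methyl group and hydrogen.

Barriers from the separated molecules, in electronic energy, in the gas phase, on geometries optimised at B3LYP-D3(BJ)/def2-SVP. From B3LYP/def2-SVP to B3LYP-D3(BJ)/def2-SVP this step's barrier goes from 14.6 kcal/mol to 5.8 kcal/mol: by -8.8 kcal/mol. In its class, 453 steps computed alike, the same change comes to -9.6 kcal/mol in the median and to between -11.5 kcal/mol and -7.5 kcal/mol in eight of ten: this step lies inside that span. Add the class's median to a barrier at B3LYP/def2-SVP: in eight of ten or more of these steps the sum lay within 2.1 kcal/mol of the barrier at B3LYP-D3(BJ)/def2-SVP; on a next step of the class allow for as much. For this step too the sum came within the allowance: 5.0 kcal/mol, 0.8 kcal/mol from its barrier at B3LYP-D3(BJ)/def2-SVP.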